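`CS[C:2](=[S:4])[O:3][C:1]1(C2CCC2)CC[CH2:5]1>>CS[C:2]([SH:4])=[O:3].C1CC([C:1]2=[CH:5]CC2)C1`

`COC(OC)[C:1]1([O:3][C:2](SC)=[S:4])CC[CH2:5]1>>COC(OC)[C:1]1=[CH:5]CC1.CS[C:2](=[O:3])[SH:4]`

The two reactions shown share their class: either one, taken from left to right as drawn, is a Chugaev elimination.

Both members share one reacting core. The left-hand side of each holds a single molecule built on a cyclobutane ring, whose ring atom C1 carries O3. O3 is bonded to the thiocarbonyl carbon C2, which also holds the sulfur S4 and a methylthio group. C5, the ring neighbour of C1, bears H5. The right-hand side of each holds two molecules: a cyclobutene, and a small carbonyl compound in which C2 holds O3, S4 and the methylthio group. The right-hand side has the H5-S4 bond, which the left-hand side lacks; the H5-C5 and C1-O3 bonds are gone. C5-C1 rises to a double bond, the ring double bond of the cyclobutene. O3-C2 rises to a double bond, and C2-S4 drops to a single bond. The one changed group stands on C1: a cyclobutyl group in the cyclobutyl member, a dimethoxymethyl group in the dimethoxymethyl member. On the left-hand side it is attached directly to C1, beside O3. On the right-hand side it remains on C1, now a carbon of the cyclobutene double bond, and the carbonyl compound carries no part of it.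

Right-hand side less left-hand side, taken between the separate, relaxed molecules of the two sides: that is either member's reaction energy; what is compared throughout is the electronic reaction energy in the gas phase; reactants and products keep the structures optimised at B3LYP-D3(BJ)/def2-SVP, at whichever level their energy is computed; a difference of 1.0 kcal/mol or less is too close to call; above that, the lower reaction energy is the more negative or less positive one.

The reaction energies at B3LYP-D3(BJ)/def2-SVP are 19.0 kcal/mol (the cyclobutyl member) and 20.7 kcal/mol (the dimethoxymethyl member); the cyclobutyl member's reaction energy is the lower of the two, by 1.7 kcal/mol.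

At B3LYP-D3(BJ)/def2-TZVP the cyclobutyl member shows a reaction energy of 13.4 kcal/mol, the dimethoxymethyl member one of 13.7 kcal/mol: too close to call, the difference being 0.3 kcal/mol.

On paper, the dimethoxymethyl member's reaction forwards and the cyclobutyl member's backwards add up to an exchange, whose energy is the dimethoxymethyl member's reaction energy less the cyclobutyl member's.

Between B3LYP-D3(BJ)/def2-SVP and B3LYP-D3(BJ)/def2-TZVP the shifts in reaction energy are -5.6 kcal/mol for the cyclobutyl member, -7.0 kcal/mol for the dimethoxymethyl member; with its sign, the difference is +1.7 kcal/mol before and +0.3 kcal/mol after the change, 1.4 kcal/mol apart.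

For this class the count runs over 75 pairs, which draw on 92 reactions: the median sizes are 5.9 kcal/mol for the shift of a reaction energy and 0.4 kcal/mol for the change of a difference; in eight pairs out of ten the change stays at 1.0 kcal/mol or less; a lower member can be named at B3LYP-D3(BJ)/def2-SVP in 61 pairs: at B3LYP-D3(BJ)/def2-TZVP the same member is lower in 57, the other in none, and the call is too close in 4; that count includes this pair.

If the pair is a new one of this class, the difference at B3LYP-D3(BJ)/def2-SVP is kept as the estimate at B3LYP-D3(BJ)/def2-TZVP, with 1.0 kcal/mol either way covering eight cases out of ten; of the 61 ranked pairs the ranking survives in 57; the 0.4 kcal/mol of a difference compares with 5.9 kcal/mol for a reaction energy on its own: at least double; agreement between the two settings is counted; the accuracy of either level is a separate matter.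

In this pair the difference changes by 1.4 kcal/mol, outside the rule's 1.0 kcal/mol; the cyclobutyl member lies lower at B3LYP-D3(BJ)/def2-SVP, while at B3LYP-D3(BJ)/def2-TZVP no lower member can be named.

How often such an estimate holds was counted on some computed cases of the class; for further cases it may hold less often.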